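Begin where nothing has changed yet. One partner is `C[O:1][N:6]=O`, in which a methoxy oxygen, O1, is bonded to the nitrogen N6 of a nitroso group. The other is `N[CH:9]=[O:3]`, in which the carbon C9 carries an amino group, a hydrogen and the doubly bonded oxygen O3. The product is `C[O:1][CH:9](N)[O:3][N:6]=O`. What has to happen can be read off the drawings. The bond O1-C9 forms. The bond N6-O3 forms. The bond O1-N6 breaks. The bond C9-O3 drops to a single bond. The four atoms O1, N6, O3 and C9 are all that take part, and at the transition state the reacting atoms form a ring of four atoms.

A drawing says what changes and is silent on the rest. How high is the barrier? Where on the path does the transition state lie? Is the path one stage or several? And at the top, how does the breaking bond stand against each of the two forming ones?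

Two conventions must be fixed, or the numbers mean nothing. On energies: what follows is electronic energy at B3LYP-D3(BJ)/def2-SVP in the gas phase wherever nothing else is named, with each barrier counted from the complex of the two partners. On bonds: by bond order is meant the Wiberg bond order in the IAO basis.

Now to the reactant end of the path. What needs to be known there is how distant O1 is from C9, how distant N6 is from O3, and what the energy already is. In the calculation, 2% into the stretch of the path in which the bonds change, the electronic energy at B3LYP-D3(BJ)/def2-SVP in the gas phase stands at 8.3 kcal/mol above the complex of the two partners; O1-C9 is 2.54 Å long (bond order 0.02), N6-O3 is 2.46 Å long (0.02), O1-N6 is 1.50 Å long (0.93).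

The next thing to ask about is the top of the path. Where does it stand? On the computed path, the transition state comes at 51% of the stretch of the path in which the bonds change. A position along a path is one measure; the bonds themselves are another, and judged by how far the bond changes have come, the transition state is central. What do the lengths and bond orders look like close to this place, and what is the energy? The optimised path has this: 50% into the stretch of the path in which the bonds change, the electronic energy at B3LYP-D3(BJ)/def2-SVP in the gas phase stands at 35.5 kcal/mol above the complex of the two partners; O1-C9 is 1.80 Å long (bond order 0.45), N6-O3 is 1.93 Å long (0.41), O1-N6 is 2.03 Å long (0.36).

How do the bonds compare at the top? For the methoxy oxygen, which gives up one partner and takes another, at the transition state, O1-N6 is further along than O1-C9. For the nitrogen, likewise changing partners, at the transition state, O1-N6 is further along than N6-O3. Is there any resting place on the way? According to the calculation, the path has a single stage.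

The height itself deserves a second opinion. The geometry's own method yields a 35.5 kcal/mol barrier in electronic energy above the complex of the two partners at B3LYP-D3(BJ)/def2-SVP in the gas phase. A single-point energy on the same geometry yields a 40.4 kcal/mol barrier in electronic energy above the complex of the two partners at ωB97M-V/def2-TZVP//B3LYP-D3(BJ)/def2-SVP in the gas phase.

What remains is the product end. The things to look at are the lengths of the two new bonds, the distance between O1 and N6, and the energy at that place. There, 99% into the stretch of the path in which the bonds change, the electronic energy at B3LYP-D3(BJ)/def2-SVP in the gas phase stands at 21.8 kcal/mol above the complex of the two partners; O1-C9 is 1.41 Å long (bond order 0.94), N6-O3 is 1.49 Å long (0.92), O1-N6 is 2.64 Å long (0.01).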